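Which bonds have to be made and broken in `O=[C:9]=[CH:5]/[CH:6]=[C:1](/Oc1ccccc1)[CH:3]=[CH2:8]>>O=[C:9]1[CH2:8][CH:3]=[C:1](Oc2ccccc2)[CH:6]=[CH:5]1`, and what barrier does the calculation give for this step?

As drawn, from left to right, this step is a six-electron ring closure of a dienylketene to a cyclohexa-2,4-dienone.

The bond to be made is C9-C8, and no bond between two atoms is broken as drawn. C9-C5, C6-C1 and C3-C8 each drop to a single bond, while C5-C6 and C1-C3 each rise to a double bond. The reactant is an open chain of six carbons, running C9, C5, C6, C1, C3, C8. At one end stands C9, the ketene carbon, which carries the oxygen and no hydrogen. At the other end stands C8, a methylene end. C5, C6 and C3 each carry one hydrogen, and C1 bears the phenoxy group through its oxygen. The product is a six-membered ring of these carbons, in which C9 is a ketone carbon bonded to C5 and C8, and C8 is the ring's methylene. C1, with its phenoxy group, stands opposite C9 in the ring.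

The level is B3LYP-D3(BJ)/def2-SVP throughout, and the kind of energy is electronic; a solvent model enters by single points alone, on the geometries optimised in the gas phase; the zero of every barrier is the minimum at the reactant end of the path. In the gas phase this step's barrier is 8.0 kcal/mol; in a conductor-like polarizable continuum model of toluene it is 7.9 kcal/mol, and the shift is -0.1 kcal/mol. With 67 steps of this class counted, the shift of the barrier has -0.2 kcal/mol as its median and -0.3 kcal/mol to -0.1 kcal/mol as the span of eight in ten; this step, itself counted, lies at the upper edge of that span. Should a further step of the class come up, the barrier in the conductor-like model of toluene is estimated as the one in the gas phase less 0.2 kcal/mol, plus or minus 0.1 kcal/mol, the farthest that the span runs from its median; the margin is on the shift alone, not on how true the continuum model is. Taking this step as the case, 8.0 kcal/mol less 0.2 kcal/mol is 7.8 kcal/mol; computed in the conductor-like model of toluene, the barrier is 7.9 kcal/mol; the two lie 0.1 kcal/mol apart, inside the margin; with nothing taken off the gap would be the same, 0.1 kcal/mol.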